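I start from the drawing. Here is the whole change: `O=[C:8]=[C:3](Cl)Cl.N#C[C:5]#[CH:2]>>N#C[C:5]1=[CH:2][C:8](=O)[C:3]1(Cl)Cl`. I read the left side atom by atom. C8 carries the oxygen and is double-bonded to C3. C3 carries both chlorines. On the other partner, C5 carries the cyano group and is triple-bonded to C2. C2 carries the hydrogen.

Now the right side. C3-C5 forms. C8-C2 forms. C3-C8 drops to a single bond. C2-C5 drops to a double bond. The chlorines stay on C3, the cyano group stays on C5, and the oxygen stays on C8 as a carbonyl group. The carbon-nitrogen triple bond of the cyano group stands on both sides of the arrow. The product holds a ring of four carbons.

The step drawn here, read from left to right, is a [2+2] cycloaddition of a ketene with an alkyne to a cyclobutenone.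

I commit to one saddle point on this path and ask about it. How high is it? Counted from where? Does the number stay put when the zero moves, or when the method moves? I fix the convention now. The setting, unless another is named: electronic energy, ωB97M-V/def2-TZVP//B3LYP-D3(BJ)/def2-SVP, the gas phase, with a barrier measured from the separated molecules.

On that footing, the step faces a barrier of 24.4 kcal/mol at ωB97M-V/def2-TZVP//B3LYP-D3(BJ)/def2-SVP in the gas phase, in electronic energy, above the separated molecules.

Next I move the zero. Two partners can settle into a complex at the reactant end of the path, and that minimum is a starting point of its own. The same saddle point then carries a barrier of 26.7 kcal/mol at ωB97M-V/def2-TZVP//B3LYP-D3(BJ)/def2-SVP in the gas phase, in electronic energy, above the complex of the two partners.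

I check the gap between the two zeros at the level of the geometries too. There, counted from the complex of the two partners the barrier in electronic energy at B3LYP-D3(BJ)/def2-SVP in the gas phase is 4.0 kcal/mol higher than counted from the separated molecules. Keep basis-set superposition in mind: with a double-zeta basis, partners that sit close use each other's basis functions, so the complex and the saddle point both come out a few kcal/mol too low relative to the separated molecules.

Now I hold the structures still and swap the method. What does each level make of them? One set of structures, the saddle point and the minima on both sides as optimised at B3LYP-D3(BJ)/def2-SVP, gives a barrier in electronic energy above the separated molecules in the gas phase of 15.5 kcal/mol at B3LYP-D3(BJ)/def2-SVP, 14.4 kcal/mol at B3LYP-D3(BJ)/6-31G(d), 18.0 kcal/mol at B3LYP-D3(BJ)/def2-TZVP and 24.4 kcal/mol at ωB97M-V/def2-TZVP.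

I pick out one step from that row and look at it alone. Here, in electronic energy in the gas phase, the change from B3LYP-D3(BJ)/def2-SVP to B3LYP-D3(BJ)/def2-TZVP//B3LYP-D3(BJ)/def2-SVP raises the barrier, counted from the separated molecules, by 2.5 kcal/mol.

Where does the path lead? I go to the product end.

The step has a -48.8 kcal/mol reaction energy at B3LYP-D3(BJ)/def2-SVP in the gas phase, in electronic energy, between the minima at the two ends of the path.

The step has a -49.4 kcal/mol reaction energy at ωB97M-V/def2-TZVP//B3LYP-D3(BJ)/def2-SVP in the gas phase, in electronic energy, between the minima at the two ends of the path.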